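`CC[C:7]1=[CH:1][CH2:4][CH:3]=[C:8](C)[CH2:11]1>>CC[c:7]1[cH:1][cH:4][cH:3][c:8](C)[cH:11]1.[H][H]`

`COC(=O)O[C:7]1=[CH:1][CH2:4][CH:3]=[C:8](C)[CH2:11]1>>COC(=O)O[c:7]1[cH:1][cH:4][cH:3][c:8](C)[cH:11]1.[H][H]`

Taken from left to right as drawn, each of the two reactions is a loss of dihydrogen from a cyclohexa-1,4-diene to an arene.

The ethyl member and the methoxycarbonyloxy member share their frame: the left-hand side is one molecule, a six-membered carbon ring with two double bonds and two ring methylene carbons, and the right-hand side is two molecules, the arene and dihydrogen. On the left-hand side, H4 sits on the methylene carbon C4 and H11 on the methylene carbon C11. The right-hand side has one bond that the left-hand side lacks, H4-H11, and two are gone, H4-C4 and C11-H11. In the ring, C1-C7 and C8-C3 are drawn double on the left-hand side, while C4-C1, C4-C3, C7-C11 and C11-C8 are drawn single there; on the right-hand side, each of them is a bond of the arene ring. The one group that is changed stands on C7 on both sides: an ethyl group in the ethyl member, joined through carbon, and a methoxycarbonyloxy group in the methoxycarbonyloxy member, joined through oxygen. C7 carries neither H4 nor H11. It is next to C11, and C1 stands between it and C4.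

Which member has the lower, that is the more negative, reaction energy is said only for differences above 1.0 kcal/mol; the reaction energies compared are electronic ones, for the gas phase; for both members the reaction energy is taken between the separate, relaxed molecules of the two sides, right-hand side less left-hand side; reactants and products keep the structures optimised at B3LYP-D3(BJ)/def2-SVP, at whichever level their energy is computed. The reaction energies at M06-2X/def2-TZVP are 1.7 kcal/mol (the ethyl member) and 3.1 kcal/mol (the methoxycarbonyloxy member): the ethyl member is lower in reaction energy by 1.4 kcal/mol. At ωB97M-V/def2-TZVP the ethyl member shows a reaction energy of 2.8 kcal/mol, the methoxycarbonyloxy member one of 4.6 kcal/mol, so that the ethyl member lies 1.8 kcal/mol lower. The difference, the methoxycarbonyloxy member's reaction energy less the ethyl member's, is what a formal exchange would cost or give: the methoxycarbonyloxy member's reaction forwards together with the ethyl member's backwards. Putting ωB97M-V/def2-TZVP in place of M06-2X/def2-TZVP shifts the ethyl member's reaction energy by +1.1 kcal/mol and the methoxycarbonyloxy member's by +1.5 kcal/mol; the difference between the two changes by 0.4 kcal/mol, from +1.4 kcal/mol to +1.8 kcal/mol. Within the class (107 counted pairs from 71 reactions), the median sizes are 1.5 kcal/mol for the shift of a reaction energy and 0.1 kcal/mol for the change of a difference; in eight pairs out of ten the change stays at 0.2 kcal/mol or less; a lower member can be named at M06-2X/def2-TZVP in 45 pairs: at ωB97M-V/def2-TZVP the same member is lower in 43, the other in none, and the call is too close in 2; this pair is one of the pairs counted for the class. In the case of one more pair from this class, the difference at ωB97M-V/def2-TZVP can be put equal to the one at M06-2X/def2-TZVP, a rule that is off by 0.2 kcal/mol or less eight times out of ten; in 43 of the 45 ranked pairs the lower member stays the same; a difference changes by 0.1 kcal/mol in the median, a reaction energy on its own shifts by 1.5 kcal/mol: at least twice as much; whether either level is right in itself, these counts do not say. Carried over unchanged, this pair's difference would be off by 0.4 kcal/mol, outside the 0.2 kcal/mol allowed; at M06-2X/def2-TZVP as at ωB97M-V/def2-TZVP, the lower reaction energy belongs to the ethyl member.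

How often such an estimate holds was counted on some computed cases of the class; for further cases it may hold less often.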